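`Cl[C:8]#[N+:7][O-:9].C=CCN1C(=O)[CH:2]=[CH:6]C1=O`

Notes to self on the nitrile oxide plus maleimide cycloaddition. Bonds to be made: C8-C2 forms and O9-C6 forms. Nothing is cut outright as drawn. C8-N7 drops to a double bond, and C2-C6 drops to a single bond. O9-N7 is drawn single on both sides, and I give it no word of my own.

The players. The three-atom partner is `Cl[C:8]#[N+:7][O-:9]`: chlorine on C8, C8 tied to N7 by a triple bond, N7 carrying the formal plus and O9 the formal minus. The two-atom partner is `C=CCN1C(=O)[CH:2]=[CH:6]C1=O`, an imide ring of five atoms with an allyl group on its nitrogen. C2 and C6 are the two ring carbons of the ring alkene, each next to a carbonyl group. The allyl group has an alkene of its own, and that one is untouched in the product. The product is `C=CCN1C(=O)[C@H:2]2[C:8](Cl)=[N:7][O:9][C@H:6]2C1=O`. In it C2 and C6 are both stereocentres and are shared by two fused rings: the old imide ring and a new ring made of C2, C8, N7, O9 and C6. At the saddle point the reacting atoms form a ring of five atoms.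

Questions to carry along the path. How many stages does the path have? Where on it does the transition state lie? How high is the barrier? At what point does each of the two new bonds reach the middle of its change?

Conventions, once: by bond order is meant the Wiberg bond order in the IAO basis, by charge the IAO charge. Also, the level is B3LYP-D3(BJ)/def2-SVP in the gas phase and the energies are given in electronic energy, unless something else is named; a barrier is counted from the complex of the two partners.

On the number of stages, the path has a single stage.

Start at the reactant end and look at the two gaps that have to close, carbon to carbon and oxygen to carbon: at 4% of the stretch of the path in which the bonds change the electronic energy at B3LYP-D3(BJ)/def2-SVP in the gas phase is 4.8 kcal/mol above the complex of the two partners, with C8-C2 at 2.56 Å (bond order 0.07), O9-C6 at 2.59 Å (0.06).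

Next thing to find is the top. According to the calculation, the transition state comes at 28% of the stretch of the path in which the bonds change. To place that on the scale of bond change: judged by how far the bond changes have come, the transition state is early. What do the two gaps look like right there? The optimised saddle point answers: at 28% of the stretch of the path in which the bonds change the electronic energy at B3LYP-D3(BJ)/def2-SVP in the gas phase is 7.9 kcal/mol above the complex of the two partners, with C8-C2 at 2.25 Å (bond order 0.25), O9-C6 at 2.38 Å (0.19).

Now move past the top and look at the same two contacts again, plus the energy: at 51% of that stretch the energy is 1.5 kcal/mol, with C8-C2 at 1.95 Å (bond order 0.58), O9-C6 at 2.17 Å (0.42).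

For the middle of each bond's change I take the two computed marks as they stand. For the carbon-carbon contact, C8-C2 reaches half of its change at 45% of the stretch of the path in which the bonds change. For the oxygen-carbon contact, O9-C6 reaches half of its change at 56% of that stretch.

Last, the height of the climb, with both levels side by side for later reference. The path itself has a barrier in electronic energy above the complex of the two partners at B3LYP-D3(BJ)/def2-SVP in the gas phase that comes to 7.9 kcal/mol. A single-point energy on the same geometries yields a barrier in electronic energy above the complex of the two partners at ωB97M-V/def2-TZVP//B3LYP-D3(BJ)/def2-SVP in the gas phase that comes to 11.2 kcal/mol.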